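Exam question: for the step `C[B:5](C)[CH2:6][C:7](CC#N)=[O:4]>>C[B:5](C)[O:4][C:7](CC#N)=[CH2:6]`, which bonds are made and broken, and what are the molecules on its two sides? B5-O4 has to be made and B5-C6 has to be broken. As drawn, from left to right, this step is a 1,3-shift of boron from carbon to oxygen in an alpha-boryl ketone. The reactant is a ketone: C7 is the carbonyl carbon, double-bonded to O4, with a cyanomethyl group on one side and the methylene carbon C6 on the other. C6 carries two hydrogens and B5, and B5 carries two methyl groups besides C6, three carbons in all. The product is a boron enolate. In it, C6-C7 rises to a double bond, with C6 as a terminal methylene, and C7-O4 drops to a single bond. C7 carries O4 and the cyanomethyl group. O4 stands between C7 and B5, and the partners of B5 are O4 and two methyl groups.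

The energies are electronic, in the gas phase; each reaction energy is taken between the reactant and the product, each at its lowest located minimum; both levels are run on one set of geometries, from B3LYP-D3(BJ)/def2-SVP. This step's reaction energy is -17.7 kcal/mol at M06-2X/def2-TZVP and -15.4 kcal/mol at ωB97M-V/def2-TZVP: the reaction energy shifts by +2.3 kcal/mol. For this class (68 counted steps), the shift has a median of +2.8 kcal/mol, eight of ten from +2.5 kcal/mol to +3.6 kcal/mol; this step is among those counted and lies under that span. For a further step of this class, add 2.8 kcal/mol to its reaction energy at M06-2X/def2-TZVP to estimate the one at ωB97M-V/def2-TZVP, give or take 0.8 kcal/mol (how far the span above reaches from its median); that margin is on the change of level alone. This step by the rule: -17.7 kcal/mol plus 2.8 kcal/mol comes to -14.9 kcal/mol, against -15.4 kcal/mol at ωB97M-V/def2-TZVP, a gap of 0.5 kcal/mol, inside the margin; since the margin is the span's longer side, a step beyond the end nearer the median can still lie inside it.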